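Here is the step as drawn: `N#Cc1ccc([C:6]2=[CH:2][C@@H:9]([SiH3:3])[CH:4]=[CH:1]2)cc1>>N#Cc1ccc([C:6]2=[CH:1][C@H:4]([SiH3:3])[CH:9]=[CH:2]2)cc1`. Start with the five-membered ring in the middle of the drawing. Its atoms are C6, C2, C9, C4 and C1, and you should be able to find each of them on both sides of the arrow. What sits on them? On the left, C9 is the one saturated ring carbon, and it carries the silyl group, with Si3 as its silicon, and one hydrogen. Its ring neighbours are C2 and C4, and each of these bears one hydrogen. C1 stands between C4 and C6 and bears one hydrogen as well. C6 is the ring carbon with no hydrogen: it carries the cyanophenyl group, and it is bonded to C2 and C1. The ring double bonds on the left are C6-C2 and C4-C1.

Now read the right side of the arrow. The silyl group stands on C4, the cyanophenyl group is still on C6, and the ring double bonds are C1-C6 and C9-C2. Which bonds must change? Si3-C9 breaks and Si3-C4 forms. C4-C1 drops to a single bond, and so does C6-C2. C9-C2 rises to a double bond, and so does C1-C6. C4 and C9 are neighbours in the ring, so the silyl group ends up on the adjacent carbon.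

The step drawn here, read from left to right, is a [1,5]-sigmatropic shift of a silyl group around a cyclopentadiene ring.

What should you expect from these structures alone? The forecaster reasoned that the two ends of the step are mirror images of one another. It concluded that they would have the same energy and that nothing would push the step either way. It expected a transition state lying symmetrically midway, with silicon equidistant from C4 and C9. The breaking bond and the forming bond should change in concert, on a single smooth profile with one maximum. For the height of the barrier, the forecaster argued that the large, diffuse valence orbitals of silicon would let it bridge two carbons at once. It expected the cyanophenyl group to delocalize the negative character of the bridged transition state and lower the barrier slightly.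

Now follow the path, and take two conventions along. Energies are given in electronic energy at B3LYP-D3(BJ)/def2-SVP in the gas phase, unless something else is named, and a barrier is counted from the minimum at the reactant end of the path. The bond orders are of Wiberg's kind, in the IAO basis and the charges are IAO charges.

Keep your eye on silicon and its two ring carbons, C4 and C9. In the calculation, 1% into the stretch of the path in which the bonds change, the electronic energy at B3LYP-D3(BJ)/def2-SVP in the gas phase stands at 2.2 kcal/mol above the minimum at the reactant end of the path; Si3-C4 is 2.59 Å long (bond order 0.07), Si3-C9 is 1.94 Å long (0.76).

Now look at the same two bonds at the top of the path. On the computed path, 50% into that stretch the energy stands at 14.2 kcal/mol; Si3-C4 is 2.16 Å long (bond order 0.42), Si3-C9 is 2.16 Å long (0.42).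

How high is that top? The calculation puts the climb at a 14.2 kcal/mol barrier in electronic energy above the minimum at the reactant end of the path at B3LYP-D3(BJ)/def2-SVP in the gas phase. Beside it stands a 12.6 kcal/mol barrier in electronic energy above the minimum at the reactant end of the path at ωB97M-V/def2-TZVP//B3LYP-D3(BJ)/def2-SVP in the gas phase. For the height, the blind forecast of 14.0 kcal/mol for the barrier in electronic energy above the minimum at the reactant end of the path at B3LYP-D3(BJ)/def2-SVP in the gas phase lies 0.2 kcal/mol under the calculated value and counts as a hit.

Where along the stretch does the transition state lie? The transition state comes at 50% of the stretch of the path in which the bonds change. The blind forecast that the transition state would be central holds: judged by how far the bond changes have come, the transition state is central.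

Do the two silicon bonds change together or one after the other? Each bond has its own mark on the stretch. Si3-C4 reaches half of its change at 50% of the stretch of the path in which the bonds change, and Si3-C9 reaches half of its change at 50% of that stretch. The blind forecast that the two bonds would change together along the path is left without a verdict here.

And the shape of the path? The forecast that the path would run in one stage holds: the path runs in one stage.

Go on past the top and look at the same two bonds once more. Along the computed path, 77% into the stretch of the path in which the bonds change, the electronic energy at B3LYP-D3(BJ)/def2-SVP in the gas phase stands at 7.4 kcal/mol above the minimum at the reactant end of the path; Si3-C4 is 1.98 Å long (bond order 0.71), Si3-C9 is 2.41 Å long (0.14). Mind you, the point at 77% of that stretch is not the path's end: its energy stands 7.3 kcal/mol above the minimum at the product end of the path. The calculation finds a reaction energy of 0.1 kcal/mol in electronic energy between the minima at the two ends of the path at B3LYP-D3(BJ)/def2-SVP in the gas phase.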